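Student: I see a barrier quoted for this fragmentation; how does the number depend on the level that produced it?

Tutor: Let us start with the molecule, `O[C:5](O)([OH:7])[O:4][CH2:8][CH3:3]`. The central carbon C5 carries three hydroxyl groups and one ethoxy group. One of those hydroxyl groups is O7 with its hydrogen H7. The ethoxy group is attached through O4, which is bonded to the methylene carbon C8, and C8 bears the methyl carbon C3. The products are `[O:7]=[C:5](O)O`, `[CH2:8]=[O:4]` and `[CH4:3]`, so the bonds that change can be read straight from the drawing. C5-O4 breaks, and C8-C3 breaks as well. O7-H7 breaks, while C3-H7 forms and turns the methyl group into methane. C5-O7 rises to a double bond, and C8-O4 rises to a double bond too. At the saddle point the reacting atoms C5, O7, H7, C3, C8 and O4 form a ring of six atoms.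

Three bonds are given up in the same step. How high is the barrier, and what does each level say about it? A word on conventions comes before any energy: what follows is electronic energy at B3LYP-D3(BJ)/def2-SVP in the gas phase wherever nothing else is named, with each barrier counted from the minimum at the reactant end of the path. The saddle point and the minima on both sides were optimised at that level, and every other level is a single point on those structures.

For this step the calculation finds a barrier of 66.1 kcal/mol in electronic energy above the minimum at the reactant end of the path at B3LYP-D3(BJ)/def2-SVP in the gas phase, and alongside it stands a reaction energy of 6.9 kcal/mol in electronic energy between the minima at the two ends of the path at B3LYP-D3(BJ)/def2-SVP in the gas phase.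

What happens when the dispersion term is left out? That gives a barrier of 66.9 kcal/mol in electronic energy above the minimum at the reactant end of the path at B3LYP/def2-SVP//B3LYP-D3(BJ)/def2-SVP in the gas phase. Put as a shift, at B3LYP-D3(BJ)/def2-SVP, in electronic energy, the D3(BJ) dispersion term moves the barrier, counted from the minimum at the reactant end of the path, by 0.8 kcal/mol, which counts as about the same. The products' end of the path then has a reaction energy of 5.5 kcal/mol in electronic energy between the minima at the two ends of the path at B3LYP/def2-SVP//B3LYP-D3(BJ)/def2-SVP in the gas phase.

Now the remaining level, which differs in both method and basis set. Here the computed value is a barrier of 72.0 kcal/mol in electronic energy above the minimum at the reactant end of the path at ωB97M-V/def2-TZVP//B3LYP-D3(BJ)/def2-SVP in the gas phase, with a reaction energy of 9.0 kcal/mol in electronic energy between the minima at the two ends of the path at ωB97M-V/def2-TZVP//B3LYP-D3(BJ)/def2-SVP in the gas phase. Against the level of the geometries, in electronic energy in the gas phase, the change from B3LYP-D3(BJ)/def2-SVP to ωB97M-V/def2-TZVP//B3LYP-D3(BJ)/def2-SVP raises the barrier, counted from the minimum at the reactant end of the path, by 5.8 kcal/mol.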